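`Cl/[CH:8]=[CH:5]\[CH:1]=[CH2:2].C[C:3]#[C:7]C#N`

Two bonds have to be made, C2-C7 and C8-C3, and one pi bond each has to be given up in C2-C1, C5-C8 and C7-C3, in the reaction `Cl/[CH:8]=[CH:5]\[CH:1]=[CH2:2].C[C:3]#[C:7]C#N>>C[C:3]1=[C:7](C#N)[CH2:2][CH:1]=[CH:5][C@@H:8]1Cl`. As drawn, from left to right, this step is a Diels-Alder reaction with an alkyne as the dienophile. The diene `[CH2:2]=[CH:1]/[CH:5]=[CH:8]\Cl` is an open chain of four carbon atoms running from C2, a methylene end, through C1 and C5 to C8, which bears one hydrogen and a chlorine atom. Its double bonds are C2-C1 and C5-C8. The alkyne `C[C:3]#[C:7]C#N` has its triple bond between C3, which bears a methyl group, and C7, which bears a cyano group. The methylene end C2 thus meets the cyano-bearing carbon, and the chlorine-bearing C8 meets the methyl-bearing carbon. New in the product `C[C:3]1=[C:7](C#N)[CH2:2][CH:1]=[CH:5][C@@H:8]1Cl` is a six-membered carbocycle closed by the two new bonds. In it, C1-C5 rises to a double bond, C2-C1 and C5-C8 drop to single bonds, and C7-C3 drops to a double bond. C2 is now a ring methylene, and C8 is a stereocentre carrying its chlorine and hydrogen. Counted from the separated molecules: electronic energies, gas phase, geometries from B3LYP-D3(BJ)/def2-SVP throughout. Between M06-2X/def2-TZVP and ωB97M-V/def2-TZVP this step's barrier moves by -0.1 kcal/mol: from 29.0 kcal/mol to 28.9 kcal/mol. The class's own record, 377 steps computed alike: a median move of +0.2 kcal/mol, eight of ten from -0.3 kcal/mol to +0.7 kcal/mol: this step lies inside that span. In the median the class hardly moves, by +0.2 kcal/mol: what matters is the allowance; for a next step computed alike, put the ωB97M-V/def2-TZVP barrier at the M06-2X/def2-TZVP barrier plus the class's median, allowance 0.5 kcal/mol: it held in eight of ten or more of these steps. Taken as it is, this step's barrier at M06-2X/def2-TZVP misses the one at ωB97M-V/def2-TZVP by 0.1 kcal/mol; adding the median gives 29.2 kcal/mol and leaves 0.3 kcal/mol: within the allowance; for this one step adding the median widens the miss. This step does not belong to the 377 steps counted.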